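A: The forecaster saw the structures, the bonds that change, the level, the medium and what was asked. It saw no number of the calculation.

B: Then start with what it saw.

A: The step as drawn is `CC/[N:9]=[C:7](\C)[O:4][C:2](=O)c1cccc([N+](=O)[O-])c1>>CC[N:9]([C:7](C)=[O:4])[C:2](=O)c1cccc([N+](=O)[O-])c1`.

A: The step drawn here, read from left to right, is a Mumm rearrangement.

B: Read the left side for me.

A: C2 is a carbonyl carbon bonded to O4 and to a benzene ring, and that ring has a nitro group in the meta position. O4 is bonded to C7, which has a methyl group and a double bond to N9. N9 has an ethyl group. On the right side N9 is bonded to both C2 and C7, and C7 has a double bond to O4. So N9-C2 forms and O4-C2 breaks, while C7-O4 rises to a double bond and C7-N9 drops to a single bond.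

B: What would that suggest for the barrier?

A: The forecaster reasoned that the lone pair on N9 must attack an ester-type carbon through a tight cyclic arrangement. It argued that this should cost more than an open-chain acyl substitution. The forecaster judged the product to be clearly the more stable side, and it assumed that the migrating group was activated, so the barrier should stay passable.

B: And the substituents?

A: The forecaster thought the nitro group would make C2 a better electrophile and O4 a better leaving partner. It expected the ethyl group to keep N9 reasonably nucleophilic. The barrier should come down somewhat on those grounds, the forecaster reasoned.

B: What look did it give the transition state?

A: The forecaster pictured both bonds as partly made, and it judged the transition state central. C2 should be turning pyramidal between N9 and O4. The forecaster guessed a length for each bond, with N9-C2 the longer of the two.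

B: How high is the climb in the calculation?

A: What follows is electronic energy with zero-point energy at M06-2X/def2-TZVP on geometries from B3LYP-D3(BJ)/def2-SVP in the gas phase, with each barrier counted from the reactant at its lowest located minimum, wherever nothing else is named. In the calculation, on the geometries optimised at B3LYP-D3(BJ)/def2-SVP, the saddle point's and those of the minima on both sides, the barrier in electronic energy with zero-point energy above the reactant at its lowest located minimum in the gas phase comes to 18.4 kcal/mol at B3LYP-D3(BJ)/def2-SVP, 21.4 kcal/mol at M06-2X/6-311+G(d,p), 16.8 kcal/mol at PBE0-D3(BJ)/def2-SVP, 18.6 kcal/mol at ωB97X-D/6-311+G(d,p) and 21.9 kcal/mol at M06-2X/def2-TZVP. The blind forecast of 28.0 kcal/mol for the barrier in electronic energy with zero-point energy above the reactant at its lowest located minimum at M06-2X/def2-TZVP//B3LYP-D3(BJ)/def2-SVP in the gas phase proved 6.1 kcal/mol too high.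

B: And the two ends of the path?

A: The whole step carries a reaction energy that comes to -12.3 kcal/mol in electronic energy with zero-point energy between the reactant and the product, each at its lowest located minimum at M06-2X/def2-TZVP//B3LYP-D3(BJ)/def2-SVP in the gas phase.

B: What happens with a continuum model around the molecule?

A: Going from the gas phase to the SMD (solvation model based on density) continuum model of acetonitrile at B3LYP-D3(BJ)/def2-SVP, in electronic energy, lowers the barrier, counted from the reactant at its lowest located minimum, by 2.3 kcal/mol. Going from the gas phase to the SMD (solvation model based on density) continuum model of toluene at B3LYP-D3(BJ)/def2-SVP, in electronic energy, lowers the barrier, counted from the reactant at its lowest located minimum, by 1.9 kcal/mol.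

B: Now the geometry of the saddle point. Take the new bond.

A: The optimised structures have N9-C2 at 1.41 Å at the product end of the path and N9-C2 at 1.83 Å at the transition state. The forecast of 1.95 Å for N9-C2 proved 0.12 Å too long, which counts as a hit.

B: The breaking bond?

A: Here the path has O4-C2 at 1.39 Å at the reactant end of the path and O4-C2 at 1.69 Å at the transition state. The forecast of 1.70 Å for O4-C2 proved 0.01 Å too long, which counts as a hit.

B: And the electrons there?

A: By bond order is meant the Wiberg bond order in the IAO basis, by charge the IAO charge, at B3LYP-D3(BJ)/def2-SVP. The saddle point carries N9-C2 with a bond order of 0.47 at the transition state and O4-C2 with a bond order of 0.55. Beside them stand C7-O4 with a bond order of 1.25 and C7-N9 with a bond order of 1.57. The path carries O4 with a charge of -0.35 e at the reactant end of the path and O4 with a charge of -0.42 e at the transition state. It also carries N9 with a charge of -0.33 e at the reactant end of the path and N9 with a charge of -0.25 e at the transition state.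

B: How do the two main bonds compare?

A: N9-C2 has covered 43% of the way to its product bond order, and O4-C2 has covered 42% of the way to its product bond order. N9-C2 and O4-C2 are about equally far along at the transition state. On average the two forming and breaking bonds stand at 43% of their change in bond order at the transition state. The blind forecast that the transition state would be central holds: this is a central transition state.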